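What sits at the reacting atoms of `C/[N:2]=[CH:8]/[O:5][C:6](=O)c1cccc(Cl)c1>>C[N:2]([CH:8]=[O:5])[C:6](=O)c1cccc(Cl)c1`?

As drawn, from left to right, this step is a Mumm rearrangement.

N2 carries a methyl group and is joined by a double bond to C8. C8 carries one hydrogen and is also bonded to O5. O5 links C8 to C6, a carbonyl carbon. The remaining substituent on C6 is a benzene ring of six carbons, with one chlorine meta to the carbonyl group. That benzene ring is the one ring in the molecule, and the chain from N2 to C6 is open. Neither side of the reaction carries a formal charge, and both sides contain the same atoms: one molecule becomes one molecule, and nothing joins or leaves.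

Which single bonds change? In the reactant, the acyl group, made up of C6, its carbonyl oxygen and the chlorinated benzene ring, is bonded to O5. O5 and N2 are both neighbours of C8, so the acyl group has a short path between them. The new bond N2-C6 forms, and O5-C6 breaks. The acyl group thus passes from O5 to N2 in the same step.

What happens at C8, the carbon between the two? It keeps its hydrogen and both of its neighbours, but the double bond changes place. C8-N2 drops to a single bond, and C8-O5 rises to a double bond.

What is new in the product, `C[N:2]([CH:8]=[O:5])[C:6](=O)c1cccc(Cl)c1`? N2 now bears three carbon substituents, C8 is a formyl carbon with O5 as its carbonyl oxygen, and one nitrogen carries two carbonyl groups, which makes the product an imide.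

Electronic energies in the gas phase, barriers from the reactant at its lowest located minimum; both levels on geometries from B3LYP-D3(BJ)/def2-SVP.

At B3LYP-D3(BJ)/def2-SVP this step's barrier is 22.7 kcal/mol, at ωB97M-V/def2-TZVP 24.4 kcal/mol: a move by +1.7 kcal/mol.

Among the 110 steps of its class computed alike the median move is +1.9 kcal/mol; between +0.8 kcal/mol and +2.7 kcal/mol lie eight of ten: this step lies inside that span.

For a next step of this class computed alike: add the class's median to the barrier at B3LYP-D3(BJ)/def2-SVP and allow for 1.1 kcal/mol: in eight of ten or more of these steps the sum lay that near the barrier at ωB97M-V/def2-TZVP.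

For this step too the sum came within the allowance: 24.6 kcal/mol, 0.2 kcal/mol from its barrier at ωB97M-V/def2-TZVP; with nothing added the two barriers lie 1.7 kcal/mol apart; this step is itself among the 110 steps counted.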